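A student asks: how high is the barrier of this step, and how far does the number differ from one level of theory to another?

Start with the ring of six atoms in which the bonds change at the saddle point, and read those atoms off the reaction as drawn: `CO[C:7]([O:4][C@@H:8](c1ccc(Cl)cc1)[CH:9]=[CH2:6])=[CH2:1]>>CO[C:7](=[O:4])[CH2:1][CH2:6]/[CH:9]=[CH:8]\c1ccc(Cl)cc1`. In the reactant they form an open chain. C1 is the methylene end of the double bond to C7, and C7 carries the methoxy group and O4. O4 is joined to C8, which bears the chlorophenyl ring, and C8 leads on to the vinyl group C9 and C6.

The two ends of this chain, C1 and C6, meet: C1-C6 forms. At the middle of the chain, O4-C8 breaks. C7-O4 rises to a double bond and C8-C9 rises to a double bond, while C1-C7 and C9-C6 each drop to a single bond. The step drawn here, read from left to right, is a Claisen-type [3,3]-sigmatropic rearrangement of an allyl vinyl or allyl aryl ether, sulfide or amine. At the saddle point, the six atoms lie roughly as in the boat form of cyclohexane.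

The saddle point and the minima on both sides were optimised at B3LYP-D3(BJ)/def2-SVP, and each other level here is a single point on those structures. So there are two questions for you to keep in mind. What does each level give for the barrier? And how far do the numbers lie from those of the geometry's own level?

Now we need energies. As a convention, here the level is B3LYP-D3(BJ)/def2-SVP in the gas phase, energies are told in electronic energy and a barrier is measured from the reactant at its lowest located minimum, save where something else is named. The geometry's own level gives a barrier of 21.0 kcal/mol at B3LYP-D3(BJ)/def2-SVP in the gas phase, in electronic energy, above the reactant at its lowest located minimum. Changing the functional, the calculation arrives at a barrier of 24.3 kcal/mol at PBE0-D3(BJ)/def2-SVP//B3LYP-D3(BJ)/def2-SVP in the gas phase, in electronic energy, above the reactant at its lowest located minimum. Changing the basis set as well, we reach a barrier of 23.4 kcal/mol at PBE0-D3(BJ)/def2-TZVP//B3LYP-D3(BJ)/def2-SVP in the gas phase, in electronic energy, above the reactant at its lowest located minimum.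

Now look at the step as a whole, from the reactant to the product. Here the geometry's own level gives a -38.5 kcal/mol reaction energy at B3LYP-D3(BJ)/def2-SVP in the gas phase, in electronic energy, between the reactant and the product, each at its lowest located minimum. The second level has a -40.2 kcal/mol reaction energy at PBE0-D3(BJ)/def2-SVP//B3LYP-D3(BJ)/def2-SVP in the gas phase, in electronic energy, between the reactant and the product, each at its lowest located minimum, and the third has a -39.0 kcal/mol reaction energy at PBE0-D3(BJ)/def2-TZVP//B3LYP-D3(BJ)/def2-SVP in the gas phase, in electronic energy, between the reactant and the product, each at its lowest located minimum.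

That leaves your question about the differences between levels, taken in the same order. From B3LYP-D3(BJ)/def2-SVP to PBE0-D3(BJ)/def2-SVP//B3LYP-D3(BJ)/def2-SVP the barrier, counted from the reactant at its lowest located minimum, rises by 3.3 kcal/mol; both barriers are in electronic energy in the gas phase. For the remaining level, from B3LYP-D3(BJ)/def2-SVP to PBE0-D3(BJ)/def2-TZVP//B3LYP-D3(BJ)/def2-SVP the barrier, counted from the reactant at its lowest located minimum, rises by 2.4 kcal/mol; both barriers are in electronic energy in the gas phase.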